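How high is the barrier for this step, and what do the changing bonds look like at its transition state?

Start with what the forecaster could see: the structures, the bonds that change, the level, the medium and what was asked. It could see no number of the calculation, so everything it said had to come from the drawings. Here is the step as drawn: `c1c(ccc(F)c1)/[N:6]=[CH:9]/CCC(CCC)([N+]([O-])=O)CCC.[C:11]1([N:2]2CCC[C@H]2[C:1](=O)[OH:5])CCOC[CH:8]=1>>c1c(ccc(c1)[NH:6][C@H:9](CCC(CCC)(CCC)[N+]([O-])=O)[C@@H:8]1COCC/[C:11]1=[N+:2]1\[C@H]([C:1]([O-:5])=O)CCC1)F`

In kind, the step is an addition of a proline enamine to an imine.

Read the left side slowly. The substrate carries the imine, where C9 is double-bonded to N6, and N6 bears a para-fluorophenyl ring. The pyranone proline enamine has a pyrrolidine ring whose N2 is bonded to C11, and C11 is double-bonded to C8 inside a ring that holds one oxygen. The same molecule has a carboxylic acid group, with H5 on O5. Now compare the right side: C9-C8 forms, N6-H5 forms and H5-O5 breaks. In the drawn product, C11-C8 turns into a single bond, N2-C11 rises to a double bond and C9-N6 becomes single. The acid group is drawn there as a carboxylate, and N2 carries the positive charge.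

The forecaster reasoned that the acid would hand H5 to N6 as C8 attacked C9, all in one cyclic arrangement. It expected a weak contact between H5 and N6 in the reactants to line the partners up. It thought the imine would be activated as the proton moved. The forecaster judged that C9 would not be badly hindered. It thought that the oxygen near C8 would slightly dampen the nucleophilicity of C8, and that C8 would be more hindered than the end of an open-chain enamine. The forecaster argued that in the gas phase the charges of the product would be eased only by contact between carboxylate and iminium. From these points the forecaster inferred a figure for the barrier. The forecaster pictured a forming C9-C8 bond that would be long but committed. It expected H5 to sit nearer O5 than N6 on a clearly stretched H5-O5 bond.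

Now for what the calculation holds.

The source of both energies and geometries is OrbMol v2 (a neural network potential).

Numbers mean gas-phase electronic energy, counted from the complex of both partners.

The calculation finds a barrier of 16.4 kcal/mol. The blind forecast of 11.0 kcal/mol for the barrier came out 5.4 kcal/mol too low. For the step as a whole there is a reaction energy that comes to 4.6 kcal/mol between the minima at either end. Just one starting conformer and arrangement of the partners was followed.

Let us turn to the geometry. The Wiberg bond orders are those of GFN2-xTB.

Take the new carbon-carbon bond to begin with. The computed structure shows C9-C8 measuring 2.17 Å at the saddle. The guess of 2.05 Å for C9-C8 came out 0.12 Å too short. The same bond shows a bond order of 0.36 for C9-C8, and the product has C9-C8 of length 1.60 Å at the product end.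

The nitrogen side comes next. At the transition state the computed structure has N6-H5 of length 1.04 Å at the transition state and a bond order of 0.81 for N6-H5, and the product has N6-H5 at 1.02 Å at the end of the path.

Look also at the bonds around the enamine and the imine. The saddle point shows a bond order of 1.38 for C11-C8 at the saddle, a bond order of 1.35 for N2-C11 and a bond order of 1.38 for C9-N6. In the acid group it shows a bond order of 1.44 for O5-C1.

That leaves the bond that breaks. The reactants have H5-O5 of length 1.00 Å at the reactant end of the path. At the saddle point the same bond shows a bond order of 0.08 for H5-O5 at the saddle point and H5-O5 at 1.67 Å in the transition structure. The forecast of 1.25 Å for H5-O5 lay 0.42 Å too short. The guess that H5 would sit nearer O5 than N6 did not hold. The potential was fitted to ωB97M-V/def2-TZVPD. A correction fitted to DFT on like steps lowered the energy of the saddle point by three tenths of a kcal/mol. Zero-point energy is missing from the electronic energies, while a hydrogen moves in this step.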